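`O=c1o[cH:2][cH:4][cH:7][cH:6]1.c1coc([C:9]#[CH:1])c1>>O=C1O[C@H:2]2[CH:4]=[CH:7][C@@H:6]1[CH:1]=[C:9]2c1ccco1`

`O=c1o[cH:2][cH:4][cH:7][cH:6]1.[CH:1]#[CH:9]>>O=C1O[C@H:2]2[CH:4]=[CH:7][C@@H:6]1[CH:1]=[CH:9]2`

One class holds both reactions shown: taken from left to right as drawn, either one is a Diels-Alder reaction of a 2-pyrone with an alkyne.

Both reactions start from the same pyrone ring, which holds a ring oxygen and a carbonyl carbon. Its remaining ring atoms run C2, C4, C7, C6, with C2 bound to the ring oxygen and C6 to the carbonyl carbon. The second molecule on the left-hand side of each reaction is an alkyne with the triple bond C1-C9, and C1 carries hydrogen in both. The right-hand side of each reaction is one bicyclic molecule. Two bonds form, C6-C1 and C2-C9, and C2 and C6 are now bridgeheads, linked through C4-C7, through C1-C9, and through the ring oxygen and the carbonyl carbon. C2-C4 drops to a single bond, as does C6-C7. C4-C7 rises to a double bond. C1-C9 is a double bond on the right-hand side. No pair of bonded atoms is parted. The one group changed is the group on C9: hydrogen in the hydrogen member, 2-furyl in the 2-furyl member. On the left-hand side it stands on an alkyne carbon whose bonds change. On the right-hand side it stands on that same atom, C9, which is now bound to the bridgehead C2.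

Right-hand side less left-hand side, taken between the separate, relaxed molecules of the two sides: that is either member's reaction energy; the structures of reactants and products were optimised once, in the gas phase, and both media use them; which member has the lower, that is the more negative, reaction energy is said only for differences above 1.0 kcal/mol; the reaction energies compared are electronic ones, from the single level B3LYP-D3(BJ)/def2-SVP.

For the reaction energy in the gas phase the calculation returns -39.3 kcal/mol for the 2-furyl member and -37.4 kcal/mol for the hydrogen member: a difference of 1.9 kcal/mol, and the 2-furyl member lies lower.

The 2-furyl member has a reaction energy of -37.5 kcal/mol in a conductor-like polarizable continuum model of acetonitrile, the hydrogen member one of -35.1 kcal/mol; the difference comes to 2.4 kcal/mol, and the lower value belongs to the 2-furyl member.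

The difference, the hydrogen member's reaction energy less the 2-furyl member's, is what a formal exchange would cost or give: the hydrogen member's reaction forwards together with the 2-furyl member's backwards.

From the gas phase to the conductor-like model of acetonitrile, +1.8 kcal/mol is the shift of the 2-furyl member's reaction energy and +2.3 kcal/mol that of the hydrogen member's; the difference was +1.9 kcal/mol and becomes +2.4 kcal/mol: a change of 0.5 kcal/mol.

Within the class (533 counted pairs from 315 reactions), by size, reaction energies shift by 2.0 kcal/mol in the median and differences change by 0.5 kcal/mol; eight in ten differences change by no more than 0.9 kcal/mol; a lower member is named in the gas phase in 414 pairs; in the conductor-like model of acetonitrile that member stays lower in 383, gives way in none, and the call is too close in 31; this pair is part of that count.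

Given a further pair from this class, take the difference in the conductor-like model of acetonitrile to be its value in the gas phase: within 0.9 kcal/mol of that value eight times out of ten; the lower member stays the lower in 383 of 414 pairs that can be ranked; one reaction energy alone shifts by 2.0 kcal/mol in the median, at least double the 0.5 kcal/mol of a difference; the 0.9 kcal/mol reflects how the differences scatter, not how accurate the continuum model is.

The rule, applied to this pair, misses by 0.5 kcal/mol, within the 0.9 kcal/mol allowed; and the 2-furyl member keeps the lower reaction energy from the gas phase to the conductor-like model of acetonitrile.

How often such an estimate holds was counted on some computed cases of the class; for further cases it may hold less often.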